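`CCC=[C:9]=[O:6].O=[C:3]=[CH:1]C(F)(F)F`

Shown the two ketenes, the forecaster thought that the trifluoromethyl group would drain electron density from C1 and make C3 a strong electrophile. The step drawn here, read from left to right, is a [2+2] cycloaddition of two ketenes to a 4-alkylidene beta-lactone (the diketene type). Partner A is `CCC=[C:9]=[O:6]`, which bears O6 and C9, and partner B is `O=[C:3]=[CH:1]C(F)(F)F`, which bears C1 and C3. The drawn product holds a four-membered ring. Two bonds form, C1-C9 and C3-O6. The carbonyl group sits on C3 and the exocyclic alkene on C9.

The forecaster reasoned that the ethyl group would leave partner A comparatively electron rich at O6. It reasoned that C1-C9 should be the more advanced of the two forming bonds, and that the pull of the trifluoromethyl group on C3 should bring the oxygen attack along. The forecaster guessed a length for each forming bond from that picture. The forecaster argued that the electron-poor partner would lower the electronic barrier, and that bringing two molecules together would cost considerable entropy. It guessed a free-energy barrier by combining those two contributions. The forecaster judged that partly formed bonds and an intermediate geometry would make the transition state central.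

What the calculation can speak to, in turn, is the geometry, the progress of each bond and the height of the step. The optimised transition state contains C1-C9 at 1.65 Å at the transition state; the forecast of 2.05 Å for C1-C9 is 0.40 Å longer than the calculated value. For the oxygen end of the ring closure, the structure has C3-O6 at 2.42 Å, and the forecast of 2.30 Å for C3-O6 is 0.12 Å shorter than the calculated value and counts as a hit. For comparison, the product end of the path has C1-C9 at 1.51 Å at the product end of the path and C3-O6 at 1.38 Å.

For the next question, charges are IAO charges and bond orders are Wiberg bond orders in the IAO basis, at B3LYP-D3(BJ)/def2-SVP. The structure then presents C1-C9 with a bond order of 0.70 at the transition state and C3-O6 with a bond order of 0.16. Within the ketene units, the transition state carries C1-C3 with a bond order of 1.17 and C9-O6 with a bond order of 1.46. On this scale, C1-C9 has made 72% of its change in bond order, and C3-O6 has made 16% of its change in bond order. On average the two forming bonds stand at 44% of their change in bond order, with a synchronicity of 0.36 at the transition state. As to the look of the transition state, the blind forecast that the transition state would be central holds: the transition state is central.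

For the energies, what follows is free energy (harmonic, 1 atm) at ωB97M-V/def2-TZVP on geometries from B3LYP-D3(BJ)/def2-SVP in the gas phase wherever nothing else is named, with each barrier counted from the separated molecules. The electronic barrier divides into distortion and interaction: the 31.2 kcal/mol of electronic energy to distort partner A, the 13.5 kcal/mol of electronic energy to distort partner B and the electronic interaction energy of -19.0 kcal/mol between them add up to the barrier of 25.7 kcal/mol in electronic energy above the separated molecules at B3LYP-D3(BJ)/def2-SVP in the gas phase. Between the two partners, the electronic distortion energy of partner B at B3LYP-D3(BJ)/def2-SVP in the gas phase, 13.5 kcal/mol, is smaller than that of partner A, 31.2 kcal/mol. Across the whole step, the calculation arrives at a reaction energy of -10.8 kcal/mol in free energy (harmonic, 1 atm) between the separate, relaxed molecules of the two sides at ωB97M-V/def2-TZVP//B3LYP-D3(BJ)/def2-SVP in the gas phase.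

The remaining question is how high the step stands. The barrier in free energy (harmonic, 1 atm) above the separated molecules in the gas phase, always with the saddle point and the minima on both sides as optimised at B3LYP-D3(BJ)/def2-SVP, comes to 40.3 kcal/mol at B3LYP-D3(BJ)/def2-SVP, 45.2 kcal/mol at B3LYP-D3(BJ)/def2-TZVP, 46.9 kcal/mol at M06-2X/def2-TZVP, 46.0 kcal/mol at ωB97X-D/6-311+G(d,p) and 45.6 kcal/mol at ωB97M-V/def2-TZVP. The blind forecast of 27.0 kcal/mol for the barrier in free energy (harmonic, 1 atm) above the separated molecules at ωB97M-V/def2-TZVP//B3LYP-D3(BJ)/def2-SVP in the gas phase lies 18.6 kcal/mol under the calculated value.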